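`Cl[C:1]1=[CH:6]C[CH:8]=[CH:2]1.N#C[C:3]#[CH:9]`

Six carbon atoms make up the ring in which the bonds change at the saddle point: C6, C1, C2 and C8 of the diene `ClC1=CCC=C1`, and C3 and C9 of the alkyne `C#CC#N`. With labels the step reads `Cl[C:1]1=[CH:6]C[CH:8]=[CH:2]1.N#C[C:3]#[CH:9]>>N#C[C:3]1=[CH:9][C@H:8]2C[C@@H:6]1[C:1](Cl)=[CH:2]2`. In the diene, C1 bears the chlorine atom and is drawn with a double bond to C6; C2 and C8 share the other double bond, and an unlabelled methylene group joins C6 to C8. In the alkyne, C3 carries the cyano group and C9 a hydrogen atom.

The drawn structures fix what must happen. C6-C3 forms and C8-C9 forms, so the end of the diene next to the chlorine-bearing carbon meets the cyano-bearing carbon of the alkyne. C6-C1 drops to a single bond and C2-C8 drops to a single bond, while C1-C2 rises to a double bond. C3-C9, a triple bond in the alkyne, is a double bond in the product `N#C[C:3]1=[CH:9][C@@H:8]2[CH:2]=[C:1](Cl)[C@H:6]1C2`, where the methylene group has become a bridge between C6 and C8.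

The saddle point and the minima on both sides were optimised at B3LYP-D3(BJ)/def2-SVP in the gas phase; every other level treated below is a single point on those geometries. Two questions are open. How high is the barrier of this step, and what does each of the other levels give for it? A convention is needed before any energy: unless something else is named, an energy here is an electronic energy at B3LYP-D3(BJ)/def2-SVP in the gas phase, and a barrier is counted from the separated molecules.

At the geometry's own level the calculation finds a barrier of 11.3 kcal/mol in electronic energy above the separated molecules at B3LYP-D3(BJ)/def2-SVP in the gas phase. The product side of the step is described by a reaction energy of -38.4 kcal/mol in electronic energy between the separate, relaxed molecules of the two sides at B3LYP-D3(BJ)/def2-SVP in the gas phase.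

The first change of level keeps the name of the method and exchanges only the basis set. The result is a barrier of 14.0 kcal/mol in electronic energy above the separated molecules at B3LYP-D3(BJ)/def2-TZVP//B3LYP-D3(BJ)/def2-SVP in the gas phase. As for the shift, set against B3LYP-D3(BJ)/def2-SVP, B3LYP-D3(BJ)/def2-TZVP//B3LYP-D3(BJ)/def2-SVP raises the barrier, counted from the separated molecules, by 2.8 kcal/mol, both in electronic energy in the gas phase. For the two sides of the step this level yields a reaction energy of -32.1 kcal/mol in electronic energy between the separate, relaxed molecules of the two sides at B3LYP-D3(BJ)/def2-TZVP//B3LYP-D3(BJ)/def2-SVP in the gas phase.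

Next comes a level that differs in both method and basis set, with a barrier of 14.0 kcal/mol in electronic energy above the separated molecules at M06-2X/6-31G(d)//B3LYP-D3(BJ)/def2-SVP in the gas phase. Here, set against B3LYP-D3(BJ)/def2-SVP, M06-2X/6-31G(d)//B3LYP-D3(BJ)/def2-SVP raises the barrier, counted from the separated molecules, by 2.7 kcal/mol, both in electronic energy in the gas phase. It is accompanied by a reaction energy of -41.7 kcal/mol in electronic energy between the separate, relaxed molecules of the two sides at M06-2X/6-31G(d)//B3LYP-D3(BJ)/def2-SVP in the gas phase.

The remaining level of the set assigns the step a barrier of 16.8 kcal/mol in electronic energy above the separated molecules at ωB97M-V/def2-TZVP//B3LYP-D3(BJ)/def2-SVP in the gas phase. The corresponding single points on reactants and product lead to a reaction energy of -39.6 kcal/mol in electronic energy between the separate, relaxed molecules of the two sides at ωB97M-V/def2-TZVP//B3LYP-D3(BJ)/def2-SVP in the gas phase. For this saddle point, set against B3LYP-D3(BJ)/def2-SVP, ωB97M-V/def2-TZVP//B3LYP-D3(BJ)/def2-SVP raises the barrier, counted from the separated molecules, by 5.5 kcal/mol, both in electronic energy in the gas phase.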